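`CS[C:6](=[S:4])[O:7][C:5](C)(C)[CH2:3]CC#N`

C5 is a tertiary carbon: it bears two methyl groups, the oxygen O7 and the neighbouring carbon C3. O7 links C5 to C6, the thiocarbonyl carbon, which holds the sulfur S4 by a double bond and also carries a methylthio group. C3 is a methylene carbon with a cyanomethyl group on it, and H3 is one of its two hydrogens. The step is drawn as `CS[C:6](=[S:4])[O:7][C:5](C)(C)[CH2:3]CC#N>>CS[C:6]([SH:4])=[O:7].C[C:5](C)=[CH:3]CC#N`. The step drawn here, read from left to right, is a Chugaev elimination. H3-S4 forms, while H3-C3 and C5-O7 break. C3-C5 rises to a double bond, O7-C6 rises to a double bond, and C6-S4 drops to a single bond. At the transition state the reacting atoms form a ring of six atoms: S4, C6, O7, C5, C3 and H3.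

From the structures one would expect the three drawn bond changes to belong to a single event with no intermediate, so the path should run in one stage. The forecaster reasoned that the tertiary carbon C5 could carry positive charge as C5-O7 stretched. That charge should lower the barrier, and the trisubstituted alkene should lower it further. The forecaster argued that the carbon-hydrogen bond to be broken would work against these savings. The forecaster reasoned that S4 would sit far from H3 in the reactant and that H3 would have to be pulled off C3, so H3-C3 should change before H3-S4. The transition state should lie near the middle of the path, with partial bonds throughout.

Now the path itself. Unless the sentence names something else, read every energy as electronic energy at B3LYP-D3(BJ)/def2-SVP in the gas phase and every barrier as measured from the minimum at the reactant end of the path. By bond order is meant the Wiberg bond order in the IAO basis. The bonds to follow are C5-O7, H3-C3 and H3-S4. In the calculation, at 50% of the stretch of the path in which the bonds change, the electronic energy at B3LYP-D3(BJ)/def2-SVP in the gas phase is 25.9 kcal/mol above the minimum at the reactant end of the path, with H3-S4 at 1.96 Å (bond order 0.21), H3-C3 at 1.17 Å (0.69), C5-O7 at 2.13 Å (0.29). Where does the transition state lie? The transition state is reached at 57% of the stretch of the path in which the bonds change. The blind forecast that the transition state would be central holds: the three forming and breaking bonds have made 44% of their change in bond order at the transition state, on average: by that measure (under 40% early, over 60% late) it is central; where it lies on the way, in per cent of the stretch, is another measure. The climb comes out as a 32.0 kcal/mol barrier at ωB97M-V/def2-TZVP//B3LYP-D3(BJ)/def2-SVP in the gas phase, in electronic energy, above the minimum at the reactant end of the path. In the calculation, the path itself has a 26.1 kcal/mol barrier at B3LYP-D3(BJ)/def2-SVP in the gas phase, in electronic energy, above the minimum at the reactant end of the path. The blind forecast of 32.0 kcal/mol for the barrier in electronic energy above the minimum at the reactant end of the path at B3LYP-D3(BJ)/def2-SVP in the gas phase proved 5.9 kcal/mol too high.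

In what sequence do the three drawn bonds change? Along the path C5-O7 changes before H3-C3. C5-O7 reaches half of its change at 37% of the stretch of the path in which the bonds change, and H3-C3 reaches half of its change at 68% of that stretch. Within the hydrogen transfer, the blind forecast that H3-C3 would change before H3-S4 along the path does not hold: along the path H3-C3 and H3-S4 change together. As for the overall course, the forecast that the path would run in one stage holds: the path runs in one stage.

The atom to follow next is H3: at 75% of the stretch of the path in which the bonds change, the electronic energy at B3LYP-D3(BJ)/def2-SVP in the gas phase is 22.0 kcal/mol above the minimum at the reactant end of the path, with H3-S4 at 1.52 Å (bond order 0.67), H3-C3 at 1.54 Å (0.26), C5-O7 at 2.32 Å (0.07). At 75% of that stretch the path is not yet at its end: the energy there lies 17.7 kcal/mol above the minimum at the product end of the path. The step carries a 4.3 kcal/mol reaction energy at B3LYP-D3(BJ)/def2-SVP in the gas phase, in electronic energy, between the minima at the two ends of the path.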